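I start with what is drawn: `COC(=O)[N-:2]/[N+:1](C)=[N:4]/C.N#CC[CH:8]=[CH2:7]>>COC(=O)[N:2]1[N:1](C)[N:4](C)[C@@H:8](CC#N)[CH2:7]1`. The ester group sits on N2, and N2 carries the negative charge. N1 carries a methyl group and the positive charge. N4 carries the other methyl group and is double-bonded to N1. On the alkene, C8 bears the cyanomethyl group, and C7 is a methylene end.

As drawn, from left to right, this step is a 1,3-dipolar cycloaddition of an azimine to an alkene.

Two bonds form: N4-C8 and N2-C7. N4-N1 drops to a single bond. C8-C7 drops to a single bond too. In the drawn product, N2, N1, N4, C8 and C7 make a ring of five atoms.

Now I fix where the structures come from. The saddle point, which has the endo shape with cyanomethyl as its reference group, and the minima on both sides were optimised at B3LYP-D3(BJ)/def2-SVP. Every other level is a single point on those geometries. How high is the barrier at the geometry's own level? What does each other level give? How far does each stand from the geometry's own level?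

The level is B3LYP-D3(BJ)/def2-SVP in the gas phase and the energies are given in electronic energy, unless something else is named; a barrier is counted from the separated molecules. I take the geometry's own level, and the calculation gives a 3.9 kcal/mol barrier in electronic energy above the separated molecules at B3LYP-D3(BJ)/def2-SVP in the gas phase. With the dispersion term off, the single point carries a 13.5 kcal/mol barrier in electronic energy above the separated molecules at B3LYP/def2-SVP//B3LYP-D3(BJ)/def2-SVP in the gas phase. Then I change the basis set and keep the dispersion term, and I get a 10.5 kcal/mol barrier in electronic energy above the separated molecules at B3LYP-D3(BJ)/def2-TZVP//B3LYP-D3(BJ)/def2-SVP in the gas phase. Last comes another functional with another basis set, and with it a 9.9 kcal/mol barrier in electronic energy above the separated molecules at ωB97X-D/6-311+G(d,p)//B3LYP-D3(BJ)/def2-SVP in the gas phase.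

Now the reaction energies, in the same order. The geometry's own level has a -44.9 kcal/mol reaction energy in electronic energy between the separate, relaxed molecules of the two sides at B3LYP-D3(BJ)/def2-SVP in the gas phase. With the dispersion term off, I read a -34.3 kcal/mol reaction energy in electronic energy between the separate, relaxed molecules of the two sides at B3LYP/def2-SVP//B3LYP-D3(BJ)/def2-SVP in the gas phase. The changed basis set brings a -34.2 kcal/mol reaction energy in electronic energy between the separate, relaxed molecules of the two sides at B3LYP-D3(BJ)/def2-TZVP//B3LYP-D3(BJ)/def2-SVP in the gas phase. The other functional with its basis set brings a -46.1 kcal/mol reaction energy in electronic energy between the separate, relaxed molecules of the two sides at ωB97X-D/6-311+G(d,p)//B3LYP-D3(BJ)/def2-SVP in the gas phase.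

I go back to the barrier and take the shifts one at a time. What does the dispersion term do?

At B3LYP-D3(BJ)/def2-SVP, in electronic energy, the D3(BJ) dispersion term lowers the barrier, counted from the separated molecules, by 9.6 kcal/mol. And the basis set? Going from B3LYP-D3(BJ)/def2-SVP to B3LYP-D3(BJ)/def2-TZVP//B3LYP-D3(BJ)/def2-SVP, in electronic energy in the gas phase, raises the barrier, counted from the separated molecules, by 6.6 kcal/mol. And the other functional with its basis set? Going from B3LYP-D3(BJ)/def2-SVP to ωB97X-D/6-311+G(d,p)//B3LYP-D3(BJ)/def2-SVP, in electronic energy in the gas phase, raises the barrier, counted from the separated molecules, by 6.0 kcal/mol.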